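The bonds to make and break stand in `C[C@@H]1CO[C@@]2([C@H](C)CC[C@H]12)c1cc([c:5]([O-:7])c(o1)=O)C.[CH3:6][Br:8]>>[C@@H]12CC[C@@H](C)[C@]2(OC[C@H]1C)c1cc([c:5](c(=O)o1)[O:7][CH3:6])C.[Br-:8]`: O7-C6 forms and C6-Br8 breaks. In kind, the step is an SN2 attack on an alkyl halide by an aryloxide. I read the substrate. O7 carries the formal negative charge and sits on the ring carbon C5. I read the bromomethane. C6 is its methyl carbon, bonded to Br8. In the product O7 bears that methyl group, and Br8 stands alone as bromide. One saddle point lies between these two sides. I want its height. What do I call the barrier? Which kind of energy do I quote? From which zero do I count? I fix a convention and commit to it. A neural network potential named OrbMol v2 produced both energies and geometries. For now, gas-phase electronic energy is meant, counted from the isolated molecules, save where noted. On that footing the calculation shows a barrier of 2.5 kcal/mol, in electronic energy, above the separate molecules. That is my reference. Now I change the kind of energy and go to free energy. The low modes need a word. The treatment after Grimme gives each vibration an entropy between that of a harmonic oscillator and that of a free rotor, the softer the vibration, the closer to the rotor, and it keeps zero-point energy and enthalpy harmonic. In free energy (1 atm, 298 K, Grimme's treatment of low modes), the barrier from the separate molecules is 12.2 kcal/mol higher than in electronic energy. Free energy then gives a barrier of 14.7 kcal/mol, in free energy, above the separated molecules. Now I change the zero. For two partners I have two zeros to choose from, and I take them in turn. Back in electronic energy, I get a barrier of 13.8 kcal/mol, in electronic energy, above the complex of both partners. Counting from the partners' complex instead of the separate molecules adds 11.3 kcal/mol to the electronic barrier. I do the same in free energy. There I get a barrier of 15.1 kcal/mol, in free energy, above the complex of the two partners. The path was followed from one starting conformer. The potential stands in for ωB97M-V/def2-TZVPD.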